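What the forecaster could see was the reaction as drawn, with its one new bond: `FC(F)/[N:2]=[CH:7]/[C:1](C(F)(F)F)=[N+:8]=[N-:9]>>FC(F)[n:2]1[n:9][n:8][c:1](C(F)(F)F)[cH:7]1`. What it could not see was any number of the calculation.

What do the structures show? The open chain carries a difluoromethyl group on N2 and a trifluoromethyl group on C1. N2 is doubly bonded to C7, C7 is joined to C1, and C1 holds the diazo unit of N8 and N9. The bond that forms is N2-N9. The product holds a five-membered ring. The step drawn here, read from left to right, is a ring closure of an alpha-diazoimine to a 1,2,3-triazole.

What did the forecaster make of this? The forecaster pictured the lone pair of N2 attacking N9, the electrophilic end of the diazo unit. It reasoned that the difluoromethyl group would make N2 a poorer nucleophile, which should raise the barrier somewhat. The forecaster expected the trifluoromethyl group to keep the diazo unit strongly polarized. It judged that the two groups together should slow the closure somewhat. It thought that the closure should be easy all the same, with the two ends needing only to bend toward each other. The forecaster expected a large driving force toward the ring. It reasoned that the transition state should therefore stand close to the reactant, with N2-N9 still long. The forecaster inferred one figure for the barrier and one for the N2-N9 distance at the transition state, and it judged that the transition state would be early.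

How high is the climb? For the energies, unless something else is named, an energy here is an electronic energy at ωB97M-V/def2-TZVP on geometries from B3LYP-D3(BJ)/def2-SVP in the gas phase and a barrier is counted from the minimum at the reactant end of the path. Over the whole step the calculation gives a reaction energy of -19.7 kcal/mol at ωB97M-V/def2-TZVP//B3LYP-D3(BJ)/def2-SVP in the gas phase, in electronic energy, between the minima at the two ends of the path. The path has a single stage. On that path the computed profile has a 10.2 kcal/mol barrier at ωB97M-V/def2-TZVP//B3LYP-D3(BJ)/def2-SVP in the gas phase, in electronic energy, above the minimum at the reactant end of the path. The blind forecast of 15.0 kcal/mol for the barrier in electronic energy above the minimum at the reactant end of the path at ωB97M-V/def2-TZVP//B3LYP-D3(BJ)/def2-SVP in the gas phase turned out 4.8 kcal/mol too high.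

How far apart are the two nitrogens at the top? The closed ring has N2-N9 measuring 1.36 Å at the product end of the path. Back along the path, the optimised structure has N2-N9 measuring 2.18 Å at the transition state. The forecast of 2.05 Å for N2-N9 turned out 0.13 Å too short, which counts as a hit.

How far has the electronic change gone at that point? Here charges are IAO charges and bond orders are Wiberg bond orders in the IAO basis, at B3LYP-D3(BJ)/def2-SVP. The chain starts with -0.34 e on N2 at the reactant end of the path and -0.01 e on N9. The calculation then has -0.29 e on N2 at the transition state and 0.01 e on N9. The new bond shows an N2-N9 bond order of 0.36, and the bonds along the chain show a C7-C1 bond order of 1.23, an N2-C7 bond order of 1.66 and an N8-N9 bond order of 2.24. In terms of progress, N2-N9 stands at 26% of its change in bond order. The blind forecast that the transition state would be early holds: this is an early transition state.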